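`c1ccc([CH:6]=[N+:5]=[N-:7])cc1.COC[CH:9]=[CH2:8]`

Five atoms carry all the bond changes at the saddle point: C6, N5 and N7 of `[N-]=[N+]=Cc1ccccc1`, and C8 and C9 of `C=CCOC`. Written out with labels, the step is `c1ccc([CH:6]=[N+:5]=[N-:7])cc1.COC[CH:9]=[CH2:8]>>COC[C@H:9]1[N:7]=[N:5][C@H:6](c2ccccc2)[CH2:8]1`. C6 bears the phenyl group, and N7 is the terminal nitrogen of the diazo unit. C8 is the methylene end of the alkene, and C9 carries the methoxymethyl arm. Two new bonds close the product ring: C6-C8 forms between the two carbons, and N7-C9 forms between nitrogen and carbon. The alkene bond C8-C9 drops to a single bond, and C6-N5 drops to a single bond as well. The product `COC[C@@H]1C[C@@H](c2ccccc2)N=N1` keeps a nitrogen-nitrogen double bond in a ring of five atoms, with phenyl and methoxymethyl on the two carbons next to the nitrogens.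

The saddle point and the minima on both sides were optimised at B3LYP-D3(BJ)/def2-SVP; any other level named below is a single point on those geometries. A chemist who reads a barrier for this step in a paper has to ask which level it belongs to. How high is the climb at the level of the geometries? What comes out with the same functional and basis set when the dispersion term is left off? What comes out at the third level, which changes functional and basis set alike?

One convention comes ahead of the energies: unless something else is named, an energy here is an electronic energy at B3LYP-D3(BJ)/def2-SVP in the gas phase, and a barrier is counted from the separated molecules. For this cycloaddition, the barrier in electronic energy above the separated molecules in the gas phase, always with the saddle point and the minima on both sides as optimised at B3LYP-D3(BJ)/def2-SVP, comes to 12.8 kcal/mol at B3LYP-D3(BJ)/def2-SVP, 20.4 kcal/mol at B3LYP/def2-SVP and 17.9 kcal/mol at ωB97X-D/def2-TZVP.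

The reaction energies are taken in the same order. The geometry's own level yields a reaction energy in electronic energy between the separate, relaxed molecules of the two sides at B3LYP-D3(BJ)/def2-SVP in the gas phase that comes to -31.4 kcal/mol. Next to it stands a reaction energy in electronic energy between the separate, relaxed molecules of the two sides at B3LYP/def2-SVP//B3LYP-D3(BJ)/def2-SVP in the gas phase that comes to -23.6 kcal/mol. The third entry is a reaction energy in electronic energy between the separate, relaxed molecules of the two sides at ωB97X-D/def2-TZVP//B3LYP-D3(BJ)/def2-SVP in the gas phase that comes to -34.8 kcal/mol.

Now the shifts in the barrier. On the dispersion term, at B3LYP-D3(BJ)/def2-SVP, in electronic energy, the D3(BJ) dispersion term lowers the barrier, counted from the separated molecules, by 7.7 kcal/mol. As for the third level, in electronic energy in the gas phase, the change from B3LYP-D3(BJ)/def2-SVP to ωB97X-D/def2-TZVP//B3LYP-D3(BJ)/def2-SVP raises the barrier, counted from the separated molecules, by 5.2 kcal/mol.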